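Start with what the drawing shows and claim nothing beyond it. One partner is `[C-:6]#[O+:3]`, two atoms, drawn with a formal negative charge on C6 and a formal positive charge on O3. The other partner is `N[CH:9]1CC1C=O`, a three-membered carbon ring. C9 is one of the ring carbons; it bears an amino group and the hydrogen H9. A neighbouring ring carbon carries an aldehyde group, and the remaining ring member is a methylene. In the product `N[C:9]1([CH:6]=[O:3])CC1C=O`, C9 still holds its amino group, but where H9 stood there is now a formyl group made of C6, H9 and O3.

The bookkeeping is then plain. C9-H9 breaks. C9-C6 forms. C6-H9 forms. The whole reaction is `[C-:6]#[O+:3].N[CH:9]1CC1C=O>>N[C:9]1([CH:6]=[O:3])CC1C=O`. C6, C9 and H9 are the three atoms that make up a ring at the saddle point, and O3 stands outside that ring.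

What is left open by the drawing? Does the path have a resting place on the way? Where along it does the transition state lie? Which of the three bonds has come how far there? And how high is the climb?

Two conventions have to be fixed to make any number readable. For the energies, unless something else is named, an energy here is an electronic energy at B3LYP-D3(BJ)/def2-SVP in the gas phase, and a barrier is counted from the complex of the two partners. For the bonds, bond orders are Wiberg bond orders in the IAO basis.

On the question of a resting place, the path runs in one stage.

Now walk the path from the reactant end. What must be known at a point on the reactant side is where C6 stands relative to H9 and to C9, and whether H9 is still held by C9. The computed path supplies it: 25% into the stretch of the path in which the bonds change, the electronic energy at B3LYP-D3(BJ)/def2-SVP in the gas phase stands at 14.2 kcal/mol above the complex of the two partners; C6-H9 is 1.65 Å long (bond order 0.12), C9-C6 is 2.66 Å long (0.08), C9-H9 is 1.08 Å long (0.82).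

Next, where is the top? In the calculation, the transition state comes at 69% of the stretch of the path in which the bonds change, and judged by how far the bond changes have come, the transition state is late.

How do the three bonds stand against each other at that top? For the hydrogen's two bonds, at the transition state, C9-H9 and C6-H9 are about equally far along. For the two bonds to C6, C6-H9 is further along than C9-C6 at the transition state.

How high is that top? The path's own level yields a barrier in electronic energy above the complex of the two partners at B3LYP-D3(BJ)/def2-SVP in the gas phase that comes to 75.4 kcal/mol. A sceptic asks for a second opinion on the same geometries, and that one returns a barrier in electronic energy above the complex of the two partners at ωB97M-V/def2-TZVP//B3LYP-D3(BJ)/def2-SVP in the gas phase that comes to 85.1 kcal/mol.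

What remains is the product end. The things to look at there are the distance of H9 from C9 and the length of the link between C9 and the formyl carbon: 99% into the stretch of the path in which the bonds change, the electronic energy at B3LYP-D3(BJ)/def2-SVP in the gas phase stands at 8.5 kcal/mol above the complex of the two partners; C6-H9 is 1.11 Å long (bond order 0.90), C9-C6 is 1.79 Å long (0.84), C9-H9 is 2.44 Å long (0.01).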